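To the forecaster the step was a shift of the trimethylsilyl group from carbon to oxygen within one molecule. The structures as drawn say what has to happen. In `C[Si:9](C)(C)[CH2:1][C:7](c1ccco1)=[O:3]` the silicon atom Si9 is bonded to the methylene carbon C1, and C1 is bonded to the carbonyl carbon C7, which carries the furyl ring and the oxygen O3. In `C[Si:9](C)(C)[O:3][C:7](c1ccco1)=[CH2:1]` the silicon atom sits on O3, and C1 is a terminal methylene end. The bond Si9-O3 forms and the bond Si9-C1 breaks. C1-C7 rises to a double bond, and C7-O3 drops to a single bond. No bond to hydrogen is touched.

The forecaster pictured a cyclic arrangement with Si9 attached to both C1 and O3 and with C7 as the hinge. It reasoned that silicon takes on a fifth neighbour readily, so that the extra coordination should not be the costly part. The forecaster thought that the cost would come from the tight ring and from stretching the silicon-carbon bond while the silicon-oxygen bond is still incomplete. The forecaster judged the carbonyl oxygen a decent nucleophile toward silicon, and it reasoned that the furyl group would support the enolate-like character developing at C1 and O3. The methyl groups on silicon were expected to slow the attack mildly. Shifts of this kind should need heating, in the forecaster's view, and the guessed barrier was chosen to suit. The forecaster reasoned that a silicon-oxygen bond is stronger than a silicon-carbon bond, so that the step should release energy. It argued that this driving force would be set against the geometric constraint of the ring, so that the transition state should be balanced. The silicon-carbon bond was expected to be stretched from its normal length, and the silicon-oxygen bond was expected to remain longer than in the product.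

The geometry comes first. The optimised reactant has an Si9-C1 distance of 1.92 Å at the reactant end of the path, and at the saddle point the same pair of atoms stands at an Si9-C1 distance of 2.30 Å at the transition state. On this breaking bond, the forecast of 2.35 Å for Si9-C1 came out 0.05 Å too long, which counts as a hit. For the forming bond the calculation finds an Si9-O3 distance of 1.98 Å, to be set beside an Si9-O3 distance of 1.70 Å at the product end of the path. The blind forecast of 2.02 Å for Si9-O3 at the transition state came out 0.04 Å too long, which counts as a hit.

How far has each bond come at the saddle point? A convention is needed here: by bond order is meant the Wiberg bond order in the IAO basis, by charge the IAO charge, at B3LYP-D3(BJ)/def2-SVP. The silicon atom is tied to its two partners with a bond order of 0.41 for Si9-O3 at the transition state and a bond order of 0.37 for Si9-C1. The hinge has a bond order of 1.35 for C1-C7 and a bond order of 1.31 for C7-O3. Expressed as progress, Si9-O3 has made 54% of its change in bond order, and Si9-C1 has made 55% of its change in bond order. The computed structure also carries a synchronicity of 0.99 at the transition state, and the path runs in one stage. As to where the saddle point lies along the path, the blind forecast that the transition state would be central holds: this is a central transition state.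

The charges may be followed from the reactant to the saddle point. Silicon goes from 1.12 e on Si9 at the reactant end of the path to 1.20 e on Si9 at the transition state. Oxygen goes from -0.44 e on O3 at the reactant end of the path to -0.53 e on O3 at the transition state, and the methylene carbon from -0.57 e on C1 at the reactant end of the path to -0.52 e on C1 at the transition state.

The energies remain, and their convention is stated once: what follows is electronic energy at ωB97M-V/def2-TZVP on geometries from B3LYP-D3(BJ)/def2-SVP in the gas phase wherever nothing else is named, with each barrier counted from the minimum at the reactant end of the path. Between the two minima the calculation gives a reaction energy in electronic energy between the minima at the two ends of the path at ωB97M-V/def2-TZVP//B3LYP-D3(BJ)/def2-SVP in the gas phase that comes to -8.4 kcal/mol. The way over the saddle point costs a barrier of 31.4 kcal/mol in electronic energy above the minimum at the reactant end of the path at ωB97M-V/def2-TZVP//B3LYP-D3(BJ)/def2-SVP in the gas phase. For this height, the blind forecast of 31.0 kcal/mol for the barrier in electronic energy above the minimum at the reactant end of the path at ωB97M-V/def2-TZVP//B3LYP-D3(BJ)/def2-SVP in the gas phase came out 0.4 kcal/mol too low, which counts as a hit.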